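The bonds to be made and broken can be read, label by label, from `CC(C)[C@@H:1]1[C:3](=O)[CH:6]=[C:9]1Cl>>CC(C)/[CH:1]=[C:9](\Cl)[CH:6]=[C:3]=O`. The step drawn here, read from left to right, is an electrocyclic ring opening of a cyclobutenone to a vinylketene. One bond breaks: C3-C1, the ring bond between the carbonyl carbon C3 and the carbon C1 that carries the isopropyl group. Making, in this step, means added bond order between atoms that are already joined, and no pair of atoms that stand apart in the reactant is linked in the product. C3-C6 rises to a double bond, and C9-C1 rises to a double bond. C6-C9 drops to a single bond.

The reactant `CC(C)[C@@H:1]1[C:3](=O)[CH:6]=[C:9]1Cl` is a four-membered carbon ring made of C1, C3, C6 and C9. C1 is a stereocentre and bears the isopropyl group and a hydrogen. C3 bears the carbonyl oxygen. C6 bears a hydrogen and is doubly bonded to C9, and C9 bears the chlorine. Going round the ring, C9 stands opposite C3, and C1 stands opposite C6.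

The product `CC(C)/[CH:1]=[C:9](\Cl)[CH:6]=[C:3]=O` is an open chain, and its two ends are what is new. At one end, C3 bears the oxygen and a double bond to C6, which makes the ketene unit. At the other end, C1 bears the isopropyl group, a hydrogen and a double bond to C9, and it is a stereocentre no longer. As drawn, the isopropyl group and the chlorine stand on the same side of that double bond.

The geometries come from B3LYP-D3(BJ)/def2-SVP; the barriers, electronic energies in the gas phase, count from the minimum at the reactant end of the path. The barrier of this step: 23.3 kcal/mol at B3LYP-D3(BJ)/def2-SVP; 21.5 kcal/mol at B3LYP-D3(BJ)/def2-TZVP; the move, -1.8 kcal/mol. Eight of ten of the 95 steps of its class computed alike show a move between -1.9 kcal/mol and -1.1 kcal/mol, with a median of -1.4 kcal/mol: this step lies inside that span. What to allow for on a next step of this class computed alike: 0.5 kcal/mol around the barrier at B3LYP-D3(BJ)/def2-SVP with the class's median added, as in eight of ten or more of these steps. This step's own sum, 21.9 kcal/mol, misses its barrier at B3LYP-D3(BJ)/def2-TZVP by 0.4 kcal/mol: within the allowance; without the median added the miss is 1.8 kcal/mol; this step is one of the 95 steps counted.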